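Two bonds have to be made in `C[C:7]#[N+:1][O-:5].CO[C@@H](C)[CH:2]=[O:3]>>CO[C@@H](C)[C@@H:2]1[O:5][N:1]=[C:7](C)[O:3]1`: C7-O3 and O5-C2. Neither partner has a bond that breaks outright. The step drawn here, read from left to right, is a 1,3-dipolar cycloaddition of a nitrile oxide to a carbonyl group.

The nitrile oxide `C[C:7]#[N+:1][O-:5]` is a chain of four heavy atoms: a methyl group on C7, C7 tied to N1 by a triple bond, and N1 tied to O5 by a single bond. As drawn, N1 carries the formal plus charge and O5 the formal minus charge. The two ends of the reacting unit are C7 and O5, with N1 between them.

The other partner, `CO[C@@H](C)[CH:2]=[O:3]`, is an aldehyde. Its C2 carries one hydrogen and a double bond to O3, and its remaining bond goes to a neighbouring carbon. That neighbour is a stereocentre bearing a methoxy group, a methyl group and a hydrogen, and none of the bonds at it takes part in the change as drawn.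

The labels give the pairing: C7 of the nitrile oxide joins O3 of the aldehyde, and O5 joins C2. The carbon end of the nitrile oxide meets the oxygen of the carbonyl group, and the oxygen end meets its carbon. O3-C2 drops to a single bond, and C7-N1 drops to a double bond.

New in the product is a ring of five atoms, running from C2 through O5, N1, C7 and O3 back to C2. C2 now bears two ring oxygens, its hydrogen and the side chain, and it is drawn with a defined configuration. C7 bears its methyl group, O3 and the double bond to N1, and the formal charges are gone.

On geometries from B3LYP-D3(BJ)/def2-SVP throughout: electronic energies in the gas phase, with barriers from the separated molecules. At M06-2X/def2-TZVP this step's barrier is 12.8 kcal/mol, at ωB97M-V/def2-TZVP 9.4 kcal/mol: a move by -3.4 kcal/mol. Of its class 47 steps are computed alike: for them that move has a median of -3.3 kcal/mol, and eight of ten lie between -3.7 kcal/mol and -2.6 kcal/mol: this step lies inside that span. What to allow for on a next step of this class computed alike: 0.7 kcal/mol around the barrier at M06-2X/def2-TZVP with the class's median added, as in eight of ten or more of these steps. On this step itself 12.8 kcal/mol with the median added gives 9.5 kcal/mol, 0.1 kcal/mol from the 9.4 kcal/mol at ωB97M-V/def2-TZVP: within that allowance; without the median added the miss is 3.4 kcal/mol; this step is itself among the 47 steps counted.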